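`CO[c:6]1o[cH:4][cH:1][cH:2]1.CCC[CH:7]=[O:9]`

I begin with the ring of six atoms in which the bonds change: C4, C1, C2, C6, O9 and C7. I write the reaction out for the propyl member: `CO[c:6]1o[cH:4][cH:1][cH:2]1.CCC[CH:7]=[O:9]>>CCC[C@H:7]1[C@H:4]2O[C@:6](OC)([CH:2]=[CH:1]2)[O:9]1`. The five-membered ring of `CO[c:6]1[cH:2][cH:1][cH:4]o1` brings four of these atoms, C4, C1, C2 and C6. C4 and C6 are both bonded to the ring oxygen, and C6 also carries the methoxy group. The aldehyde `CCC[CH:7]=[O:9]` brings the other two, C7 and O9.

Now I follow the bonds through the drawing. Two bonds form: C7 joins C4, and O9 joins C6. C7-O9 drops to a single bond. C4-C1 and C2-C6 each drop to a single bond too, and C1-C2 rises to a double bond.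

The other member takes `[O:9]=[CH:7]c1ccccc1Cl` as its aldehyde. That is the one change: the group on C7 is 2-chlorophenyl there and propyl here. C7 gains a bond in this step. The varied group sits directly on that reacting atom.

I have three questions. How does the barrier respond to the change? What happens at C4-C7, the new bond on that very atom? And what happens at C6-O9, one atom further on?

I start with the energies. Unless something else is named, an energy here is an electronic energy at ωB97M-V/def2-TZVP on geometries from B3LYP-D3(BJ)/def2-SVP in the gas phase and a barrier is counted from the separated molecules. For this pair, from the 2-chlorophenyl member to the propyl member the barrier in electronic energy above the separated molecules at ωB97M-V/def2-TZVP//B3LYP-D3(BJ)/def2-SVP in the gas phase goes up by 3.3 kcal/mol, from 13.5 kcal/mol to 16.8 kcal/mol. I also set the barriers from the geometry optimisation beside each other: the barrier in electronic energy above the separated molecules at B3LYP-D3(BJ)/def2-SVP in the gas phase for the propyl member, 14.7 kcal/mol, is higher than that for the 2-chlorophenyl member, 12.9 kcal/mol.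

Next I go to the saddle points, exo in each member. To judge how far a bond has come, I need a yardstick: by bond order is meant the Wiberg bond order in the IAO basis, at B3LYP-D3(BJ)/def2-SVP. I ask about C4-C7 now, the bond on the atom that carries the group. The two members are about the same in the C4-C7 distance, the share of its change in bond order that C4-C7 has made and the share of its change in bond order that C6-O9 has made, all at the transition state.

Which of the two new bonds has come further in each member? At the transition state of the 2-chlorophenyl member, C4-C7 is further along than C6-O9. Likewise, C4-C7 is further along than C6-O9 at the transition state of the propyl member. And where on the path does each saddle point stand? The transition state is central in both members.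

I check where the step ends. The reaction energy in electronic energy between the separate, relaxed molecules of the two sides at ωB97M-V/def2-TZVP//B3LYP-D3(BJ)/def2-SVP in the gas phase for the 2-chlorophenyl member, -6.3 kcal/mol, and that for the propyl member, -5.9 kcal/mol, are about the same.

That leaves C6-O9, and I compare its length in the two members. C6-O9 at the transition state of the 2-chlorophenyl member, 2.09 Å, is shorter than that bond at the transition state of the propyl member, 2.16 Å.

Does this distance go along with the barrier in the pair?

In this pair the lower barrier in electronic energy above the separated molecules at ωB97M-V/def2-TZVP//B3LYP-D3(BJ)/def2-SVP in the gas phase goes with the shorter C6-O9 distance at the transition state.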